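`[CoH:5]<-1(<-[C-]#[O+])(<-[P:1](c2ccccc2)(C)C)(<-[CH:4](Cc2ccc(O[C@@H]3O[C@@H]([C@@H](O)[C@@H]([C@H]3O)O)COC(C)=O)cc2)=[CH2:3]1)<-[C-]#[O+]`

The organic partner is an aryl glycoside with an allyl arm on its benzene ring, and its terminal alkene C4-C3 sits side-on on Co5, a cobalt hydride alkene complex that also holds H5: `[CoH:5]<-1(<-[C-]#[O+])(<-[P:1](c2ccccc2)(C)C)(<-[CH:4](Cc2ccc(O[C@@H]3O[C@@H]([C@@H](O)[C@@H]([C@H]3O)O)COC(C)=O)cc2)=[CH2:3]1)<-[C-]#[O+]>>[Co:5](<-[C-]#[O+])(<-[C-]#[O+])([C@H:4]([CH3:3])Cc1ccc(cc1)O[C@H]1[C@H](O)[C@H]([C@H](O)[C@H](O1)COC(=O)C)O)<-[P:1](C)(c1ccccc1)C`

What does that hydride do to the alkene? The drawing shows an insertion of an alkene into a cobalt-hydrogen bond that gives the branched alkyl. The sugar ring, with its hydroxyl groups and its acetoxymethyl group, lies at the far end of the arm, joined through oxygen to the benzene ring. At the start Co5 bears dimethylphenylphosphine and two carbon monoxide ligands. A neural network potential named OrbMol v2 gave geometries and energies; OrbMol v2 imitates ωB97M-V/def2-TZVPD, and a small network taught at that level on like steps corrected geometries and energies alike. Both carbon monoxide ligands and the phosphine stay on cobalt through the step. C3-H5 forms, and Co5-H5 and Co5-C3 pass into an agostic contact. In the final drawing, C4 carries cobalt, the benzyl arm and a methyl group built from C3. The drawing omits it, but at the end H5 and C3 are still held by Co5, an agostic contact. The alkene starts lined up with the bond from Co5 to H5. At the start P1 stands opposite H5 on Co5, and at the end it stands beside H5.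

The forecaster had the drawing, the kind of step, the method and a note on the starting form, and no number. The forecaster reasoned that the metal began with a full electron count and that insertion left it short of electrons, with the side-on hold lost while a metal-alkyl bond and a carbon-hydrogen bond formed. It judged that the gain from a stronger carbon-hydrogen bond replacing a weaker metal-hydrogen bond was largely offset by the lost alkene donation, and that an agostic contact at the vacant site recovered only a little, leaving the step slightly uphill. The forecaster reasoned that the donating phosphine made the hydride labile yet gripped the alkene harder through back-donation, and it mistakenly held that the carbonyls kept H5 hydridic, when as π acceptors they make H5 less hydridic. It expected a moderate barrier, as H5 had only to swing towards C3 with little reorganisation elsewhere. It judged that placing the substituted C4 on the metal added some crowding near the phosphine, which raised the barrier a little. It treated the aryl glycoside as a remote, bulky alkyl group. It expected a tight saddle point, with Co5-H5 stretched only slightly and C3-H5 still long.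

Now turn to the calculation. The zero is the starting minimum, in gas-phase electronic energy. How steep is the step? It takes a climb of 2.9 kcal/mol to the saddle point. One initial conformer lies behind the barrier. On the barrier the forecaster named 9.0 kcal/mol, which is 6.1 kcal/mol too high. Counted from the start, the final form is 4.4 kcal/mol lower. On end minus start the forecaster offered 2.0 kcal/mol, which is 6.4 kcal/mol too high.

Watch the hydrogen first, on its way from cobalt to C3. C3-H5 is 1.61 Å at the top of the barrier and 1.16 Å in the final form. The forecast of 1.72 Å for C3-H5 in the transition structure proved 0.11 Å too long. Now take the metal's side of the same hydrogen. Co5-H5 is 1.47 Å in the starting form, 1.49 Å at the top of the barrier and 1.76 Å in the final form. The forecast of 1.52 Å for Co5-H5 in the transition structure turned out 0.03 Å too long. Next come the contacts of the alkene carbons with cobalt, and then the alkene bond itself. Co5-C3 runs from 2.21 Å in the starting form to 2.13 Å at the top of the barrier and to 2.21 Å in the final form. Co5-C4 goes from 2.08 Å at the top of the barrier to 1.96 Å in the final form. In the starting form C4-C3 is 1.36 Å, at the top of the barrier 1.40 Å, in the final form 1.50 Å. The last pair gives the angle at the metal and the angle at the hydrogen. At the top of the barrier the angle C4-Co5-H5 comes to 88°, and at the top of the barrier the angle Co5-H5-C3 comes to 86°.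

Keep these points in view when you read the step. In one direction, forward or back, the barrier is near the error of the method. Zero-point energy is missing from the electronic energies, and a hydrogen moves in this step. All three points were computed as singlets. Forms with the ligands rearranged were not computed. No other reactive group of the molecule was tried. The earlier and later steps of the cycle were not computed. The calculation did not choose which carbon ends on cobalt; the drawing set it.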